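A: The forecaster had the two drawn structures, the list of bonds that change, the method and the medium. It had no energy, no length and no frequency from the calculation.

B: What do the structures say by themselves?

A: The reactant is `[H]/N=C(\N)C(=C)C(C)=O` and the product is `C=C=C(N)NC(C)=O`; with labels the step reads `[H]/[N:2]=[C:7](\N)[C:8](=C)[C:4](C)=O>>C=[C:8]=[C:7](N)[NH:2][C:4](C)=O`. The acetyl carbon C4 sits on the vinylic carbon C8. C8 is joined to C7, and C7 carries the imine nitrogen N2. C4-C8 breaks and C4-N2 forms, so the acetyl group moves from carbon to nitrogen. The reacting atoms C4, C8, C7 and N2 make a ring of four atoms at the transition state.

B: How did the forecaster get from there to a barrier?

A: The forecaster reasoned that the contact of the nitrogen lone pair with the carbonyl carbon should help. It thought that the amide made on the product side would be a strong bond. Against that, the forecaster argued that a carbon-carbon bond to a vinylic carbon would have to be given up. It reasoned that the allene of the product would forfeit the conjugation of the reactant. It also expected poor orbital overlap at C4 in so small a ring. From this balance the forecaster concluded that the climb should be high yet still passable.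

B: And the look of the transition state?

A: The forecaster reasoned that making and cleaving would depend on each other. It assumed that neither end of the path would be strongly preferred in energy, and it therefore expected a central transition state. Both partial bonds should be stretched, in the forecaster's view. It guessed that the bond being cleaved would be the longer of the two. It reasoned that the bond to nitrogen should have the shorter covalent reference and should profit from the pull of the lone pair.

B: Geometry, then. What does the saddle point look like?

A: The calculation gives 1.57 Å for C4-N2 and 1.99 Å for C4-C8 at the transition state. The ends of the path serve as references: C4-C8 measuring 1.52 Å at the reactant end of the path, and C4-N2 measuring 1.38 Å at the product end of the path. The saddle point has a single imaginary frequency of 402i cm-1, and the path runs in one stage.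

B: Which stretch carries that mode?

A: In the calculation C4-C8 makes up 85% of the stretching of the two forming and breaking bonds in the imaginary mode.

B: How far have the bonds changed there?

A: A word on terms: by bond order is meant the Wiberg bond order in the IAO basis, by charge the IAO charge, at B3LYP-D3(BJ)/def2-SVP. The calculation finds C4-N2 with a bond order of 0.76 at the transition state and C4-C8 with a bond order of 0.46. As an average, the two forming and breaking bonds have made 60% of their change in bond order on average.

B: Does charge move inside the ring?

A: The calculation has N2 with a charge of -0.51 e at the reactant end of the path and N2 with a charge of -0.33 e at the transition state. For the vinylic carbon it gives C8 with a charge of -0.06 e at the reactant end of the path and C8 with a charge of -0.20 e at the transition state.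

B: Now the energies. Under what convention?

A: For everything that comes now, the level is ωB97M-V/def2-TZVP//B3LYP-D3(BJ)/def2-SVP in the gas phase and the energies are given in electronic energy, unless something else is named; a barrier is counted from the minimum at the reactant end of the path. The calculation gives a barrier of 48.7 kcal/mol in electronic energy above the minimum at the reactant end of the path at ωB97M-V/def2-TZVP//B3LYP-D3(BJ)/def2-SVP in the gas phase. Across the whole step it gives a reaction energy of 13.8 kcal/mol in electronic energy between the minima at the two ends of the path at ωB97M-V/def2-TZVP//B3LYP-D3(BJ)/def2-SVP in the gas phase. At this level the reactant end is more strongly preferred than the forecaster assumed.

B: Take the guesses one at a time. The height?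

A: On the height, the blind forecast of 36.0 kcal/mol for the barrier in electronic energy above the minimum at the reactant end of the path at ωB97M-V/def2-TZVP//B3LYP-D3(BJ)/def2-SVP in the gas phase came out 12.7 kcal/mol too low.

B: The position along the path?

A: On that point, the blind forecast that the transition state would be central holds: this is a central transition state.

B: The bond to nitrogen?

A: There the blind forecast of 1.85 Å for C4-N2 at the transition state came out 0.28 Å too long.

B: And the carbon-carbon bond?

A: For that one, the forecast of 2.05 Å for C4-C8 came out 0.06 Å too long, which counts as a hit.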